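`C=[C:7](O)[N:9](C)[C:6](=O)[OH:3]`

Four atoms carry every change in this step: C7, N9, C6 and O3, and at the saddle point they form a ring of four. In the reactant `C=[C:7](O)[N:9](C)[C:6](=O)[OH:3]`, N9 holds a methyl group, the alkene carbon C7 and the carboxyl carbon C6, and C6 in turn holds the hydroxyl oxygen O3.

What has to happen to reach the products? N9-C7 breaks and C6-O3 breaks, while C7-O3 forms, so the hydroxyl group passes from C6 to C7. N9-C6 rises to a double bond. What leaves is `C[N:9]=[C:6]=O`, and C7 ends up with two hydroxyl groups in `C=[C:7](O)[OH:3]`. The whole step reads `C=[C:7](O)[N:9](C)[C:6](=O)[OH:3]>>C[N:9]=[C:6]=O.C=[C:7](O)[OH:3]`.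

Where do the geometries come from? The saddle point and the minima on both sides of it were optimised at B3LYP-D3(BJ)/def2-SVP in the gas phase. Every other level named below is a single point on those structures.

How are the energies to be read? Throughout, energies are given in electronic energy at B3LYP-D3(BJ)/def2-SVP in the gas phase, unless something else is named, and a barrier is counted from the minimum at the reactant end of the path.

How high is the pass through the four-membered ring at the level of the geometries? The optimised structures yield a barrier in electronic energy above the minimum at the reactant end of the path at B3LYP-D3(BJ)/def2-SVP in the gas phase that comes to 79.3 kcal/mol.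

What do the three other levels give for the same pass? The next level in line returns a barrier in electronic energy above the minimum at the reactant end of the path at B3LYP/def2-SVP//B3LYP-D3(BJ)/def2-SVP in the gas phase that comes to 79.0 kcal/mol. Then comes a barrier in electronic energy above the minimum at the reactant end of the path at M06-2X/def2-TZVP//B3LYP-D3(BJ)/def2-SVP in the gas phase that comes to 82.4 kcal/mol. The third single point has a barrier in electronic energy above the minimum at the reactant end of the path at ωB97M-V/def2-TZVP//B3LYP-D3(BJ)/def2-SVP in the gas phase that comes to 79.6 kcal/mol.

Where do the products lie against the reactant? The calculation finds a reaction energy in electronic energy between the minima at the two ends of the path at B3LYP-D3(BJ)/def2-SVP in the gas phase that comes to 16.7 kcal/mol. In the same order of levels there follow a reaction energy in electronic energy between the minima at the two ends of the path at B3LYP/def2-SVP//B3LYP-D3(BJ)/def2-SVP in the gas phase that comes to 14.9 kcal/mol, a reaction energy in electronic energy between the minima at the two ends of the path at M06-2X/def2-TZVP//B3LYP-D3(BJ)/def2-SVP in the gas phase that comes to 16.2 kcal/mol and a reaction energy in electronic energy between the minima at the two ends of the path at ωB97M-V/def2-TZVP//B3LYP-D3(BJ)/def2-SVP in the gas phase that comes to 16.8 kcal/mol.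

How far does each barrier stand from the one at the geometry's own level? Set against B3LYP-D3(BJ)/def2-SVP, B3LYP/def2-SVP//B3LYP-D3(BJ)/def2-SVP moves the barrier, counted from the minimum at the reactant end of the path, by 0.3 kcal/mol, which counts as about the same, both in electronic energy in the gas phase. Set against B3LYP-D3(BJ)/def2-SVP, M06-2X/def2-TZVP//B3LYP-D3(BJ)/def2-SVP raises the barrier, counted from the minimum at the reactant end of the path, by 3.2 kcal/mol, both in electronic energy in the gas phase. Set against B3LYP-D3(BJ)/def2-SVP, ωB97M-V/def2-TZVP//B3LYP-D3(BJ)/def2-SVP moves the barrier, counted from the minimum at the reactant end of the path, by 0.3 kcal/mol, which counts as about the same, both in electronic energy in the gas phase.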